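`CO[C:8](=O)[C@@:4]1(C)[CH:2]=[CH:5][CH:6]=[CH:7]1`

Two groups sit on C4: a methyl group and the ester group, attached through its carbon C8. C4 is the one saturated carbon in the five-membered ring. Its two ring neighbours, C2 and C7, are diene carbons, and each carries one hydrogen. C2 is double-bonded to C5, C7 is double-bonded to C6, and a single bond joins C5 and C6. The ester carbon C8 carries a carbonyl oxygen and a methoxy oxygen.

The step as drawn is `CO[C:8](=O)[C@@:4]1(C)[CH:2]=[CH:5][CH:6]=[CH:7]1>>CO[C:8](=O)[C@@H:2]1[C:4](C)=[CH:7][CH:6]=[CH:5]1`. As drawn, from left to right, this step is a [1,5]-sigmatropic shift of an acyl group around a cyclopentadiene ring.

C8-C2 forms and C8-C4 breaks. C4-C7 rises to a double bond, and so does C5-C6. C2-C5 drops to a single bond, and so does C6-C7. On the right-hand side, C2 is the saturated ring carbon, with its hydrogen and the ester group, and the methyl group stays on C4.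

The forecaster pictured one transition state with C8 partly bonded to both C4 and C2. The forecaster reasoned that no intermediate would form, so the path should run in one stage. It reasoned that C8 would be the same atom gaining one bond and losing the other, and that the two ring carbons would be electronically alike. It expected the two bonds to change together, and it expected the transition state to be central. It also guessed a figure for the barrier.

Now follow the path from the reactant end, with C8 in view. Unless something else is named, an energy here is an electronic energy at B3LYP-D3(BJ)/def2-SVP in the gas phase, and a barrier is counted from the minimum at the reactant end of the path. Bond orders are Wiberg bond orders in the IAO basis.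

Take C8 and its two ring partners, C2 and C4: at 1% of the stretch of the path in which the bonds change the electronic energy at B3LYP-D3(BJ)/def2-SVP in the gas phase is 6.4 kcal/mol above the minimum at the reactant end of the path, with C8-C2 at 2.26 Å (bond order 0.06), C8-C4 at 1.56 Å (0.87).

Where does the transition state lie? The transition state comes at 51% of the stretch of the path in which the bonds change. Back at C8, at 51% of the stretch of the path in which the bonds change the electronic energy at B3LYP-D3(BJ)/def2-SVP in the gas phase is 27.9 kcal/mol above the minimum at the reactant end of the path, with C8-C2 at 1.88 Å (bond order 0.43), C8-C4 at 1.89 Å (0.44).

The climb to this point comes out as a 27.9 kcal/mol barrier in electronic energy above the minimum at the reactant end of the path at B3LYP-D3(BJ)/def2-SVP in the gas phase. Beside it stands a 30.7 kcal/mol barrier in electronic energy above the minimum at the reactant end of the path at ωB97M-V/def2-TZVP//B3LYP-D3(BJ)/def2-SVP in the gas phase.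

On the height of the climb: the blind forecast of 27.0 kcal/mol for the barrier in electronic energy above the minimum at the reactant end of the path at B3LYP-D3(BJ)/def2-SVP in the gas phase came out 0.9 kcal/mol too low, which counts as a hit. For the place of the saddle point, the blind forecast that the transition state would be central holds: judged by how far the bond changes have come, the transition state is central. The forecast that the path would run in one stage holds: along the path the bonds change in one stage. As for the timing at C8, the forecast that the two bonds would change together along the path is left without a verdict here.

The point at 51% of the stretch of the path in which the bonds change is not the path's end: its energy stands 31.5 kcal/mol above the minimum at the product end of the path. The step as a whole comes with a reaction energy of -3.6 kcal/mol in electronic energy between the minima at the two ends of the path at B3LYP-D3(BJ)/def2-SVP in the gas phase.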